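Which bonds have to be made and broken in `C[C:4](C)([OH:5])[C@@H:8](N)[OH:2]>>C[C:4](C)([OH:2])[C@H:8](N)[OH:5]`, and how far does its barrier depend on the kind of calculation?

C4-O2 forms, C8-O5 forms, C4-O5 breaks and C8-O2 breaks. The steps of one class all share one pattern of changing bonds between the same elements; in this step two carbon-oxygen bonds form and two carbon-oxygen bonds break; the members are steps that start from one molecule, taken from two public data sets and computed anew. For the class it counts which bonds change and which of them share an atom, nothing else in the molecule; no member has more than 9 non-hydrogen atoms.

Start with the reactant, `C[C:4](C)([OH:5])[C@@H:8](N)[OH:2]`. It is a neutral open-chain molecule of seven non-hydrogen atoms, with no ring and no formal charge on any atom. C4 is bonded directly to C8, so O5 and O2 stand on neighbouring carbons. C4 carries two methyl groups and the hydroxyl group of O5; it bears no hydrogen, and its two methyl groups are alike. C8 carries one hydrogen, an amino group and the hydroxyl group of O2, and it is the one stereocentre of the molecule. At the saddle point, C4, O5, C8 and O2 form a ring of four atoms. The product, `C[C:4](C)([OH:2])[C@H:8](N)[OH:5]`, has O2 as the hydroxyl oxygen on C4 and O5 as the hydroxyl oxygen on C8. Read without its labels, it differs from the reactant at C8 alone, in configuration: the two molecules are mirror images.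

Barriers from the minimum at the reactant end of the path, in electronic energy, in the gas phase, on geometries optimised at B3LYP-D3(BJ)/def2-SVP. This step's barrier reads 88.7 kcal/mol at M06-2X/def2-TZVP and 82.9 kcal/mol at ωB97M-V/def2-TZVP, a move by -5.8 kcal/mol. Its class, 127 steps computed alike, has a median of -5.4 kcal/mol for that change, with eight of ten from -6.3 kcal/mol to -3.8 kcal/mol: this step lies inside that span. The barrier at ωB97M-V/def2-TZVP of a next step computed alike is estimated by its barrier at M06-2X/def2-TZVP with the class's median added, give or take 1.6 kcal/mol: in the class itself that held for eight of ten or more of the steps. Left as it stands, this step's 88.7 kcal/mol at M06-2X/def2-TZVP lies 5.8 kcal/mol from its barrier at ωB97M-V/def2-TZVP; the class's median added gives a sum of 83.3 kcal/mol, 0.4 kcal/mol away: within the allowance. This step is one of the 127 steps counted.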